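`C=CC(O)[N:8]([OH:9])[NH2:7]`

Bonds to break: O9-H9 and N7-H7. Bond to make: H9-H7. I start from `C=CC(O)[N:8]([OH:9])[NH2:7]`. N8 carries the hydroxyl group, whose oxygen is O9, and the amino group, whose nitrogen is N7. N8 is also joined to the carbon that bears the other hydroxyl group and the vinyl group. That side chain keeps all its bonds as drawn.

I follow the two hydrogens. H9 leaves O9. H7 leaves N7. They join and depart as `[H][H]`. What stays is `[H]/[N:7]=[N+:8](\[C@@H](O)C=C)[O-:9]`. In the drawn product N8-N7 rises to a double bond. N8 now has a formal positive charge and O9 a formal negative charge. N7 keeps one hydrogen.

Now the saddle point. The reacting atoms are H9, O9, N8, N7 and H7. At the saddle point they form a ring of five atoms. The geometries of this saddle point and of the minima on both sides were optimised at B3LYP-D3(BJ)/def2-SVP. The other levels are single points on those structures.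

What is open? How high is the barrier? By how much does the number differ when I take another level? I need a convention for that: energies are given in electronic energy at B3LYP-D3(BJ)/def2-SVP in the gas phase, unless something else is named, and a barrier is counted from the minimum at the reactant end of the path.

I take the shifts one level at a time. For the one, set against B3LYP-D3(BJ)/def2-SVP, M06-2X/def2-TZVP//B3LYP-D3(BJ)/def2-SVP raises the barrier, counted from the minimum at the reactant end of the path, by 10.6 kcal/mol, both in electronic energy in the gas phase. For the other, set against B3LYP-D3(BJ)/def2-SVP, ωB97M-V/def2-TZVP//B3LYP-D3(BJ)/def2-SVP raises the barrier, counted from the minimum at the reactant end of the path, by 8.4 kcal/mol, both in electronic energy in the gas phase.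

Now the barriers themselves, in the same order of levels. In the calculation, keeping the structures of the saddle point and of the minima on both sides as B3LYP-D3(BJ)/def2-SVP gave them, the barrier in electronic energy above the minimum at the reactant end of the path in the gas phase is 55.7 kcal/mol at B3LYP-D3(BJ)/def2-SVP, 66.3 kcal/mol at M06-2X/def2-TZVP and 64.1 kcal/mol at ωB97M-V/def2-TZVP.

Then the other end of the path, dihydrogen beside the nitrogen oxide. At the geometry's own level the computed result is a reaction energy in electronic energy between the minima at the two ends of the path at B3LYP-D3(BJ)/def2-SVP in the gas phase that comes to 15.8 kcal/mol. Next I find a reaction energy in electronic energy between the minima at the two ends of the path at M06-2X/def2-TZVP//B3LYP-D3(BJ)/def2-SVP in the gas phase that comes to 23.7 kcal/mol. The remaining single point yields a reaction energy in electronic energy between the minima at the two ends of the path at ωB97M-V/def2-TZVP//B3LYP-D3(BJ)/def2-SVP in the gas phase that comes to 22.7 kcal/mol.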